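Which bonds between the labelled atoms have to be made, and which broken, in `CC[C@H:5]1[C:2](=O)[CH:4]=[C:3]1C>>CC/[CH:5]=[C:3](/C)[CH:4]=[C:2]=O`?

As drawn, from left to right, this step is an electrocyclic ring opening of a cyclobutenone to a vinylketene.

One bond has to break: C2-C5. No bond forms between atoms that are apart in the reactant. The other three changes lie between atoms that stay bonded to each other, and one molecule is drawn on each side, with the same atoms.

What does the reactant look like around these bonds? It holds a ring of four carbons, joined in the order C2, C4, C3, C5 and back to C2. C2 bears the carbonyl oxygen and has single bonds to C4 and C5 in the ring. C3 and C4 share the ring's double bond. C3 bears a methyl group and C4 a hydrogen. C5 bears a hydrogen and an ethyl group, and it is the one stereocentre as drawn.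

What becomes of each ring bond? C2-C5 breaks, and the ring opens. C2-C4 rises to a double bond. C3-C5 rises to a double bond. C4-C3 drops to a single bond.

What is new in the product? It is an open chain with no ring and no stereocentre. C2 now bears two double bonds, one to C4 and one to the oxygen, and has two neighbours in all. C5 now bears its double bond to C3, and the methyl group on C3 and the ethyl group on C5 stand trans across that bond as drawn.

B3LYP-D3(BJ)/def2-SVP for energies, geometries and harmonic frequencies alike, an ideal gas at 298.15 K and 1 atm; in this class one molecule passes through the saddle point, and barriers count from the reactant at its lowest located minimum. Added here are the changes in zero-point energy and thermal enthalpy and the entropy term, which is minus the temperature times the change in entropy. In electronic energy 29.9 kcal/mol, in free energy 27.4 kcal/mol: this reaction's correction comes to -2.5 kcal/mol. The entropy term alone comes to -0.8 kcal/mol: a single molecule keeps its translation and nearly all its rotation on the way to the saddle point.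

Four in five of 606 counted reactions of the class show a correction from -2.4 kcal/mol to -1.3 kcal/mol, median -1.8 kcal/mol; here it lies under that range. Among these reactions a correction of -1.8 kcal/mol brought the electronic barrier to the one in free energy, within a margin of 0.6 kcal/mol, in at least four cases in five. What the median correction gives here, 28.1 kcal/mol, misses the computed 27.4 kcal/mol by 0.7 kcal/mol: outside the margin.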